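`C#[C:7][C:1](C)(N)[C-:3]=[NH2+:9]`

The bonds to make and to break, C3-C7 and C1-C7, are read off the reaction as drawn: `C#[C:7][C:1](C)(N)[C-:3]=[NH2+:9]>>C#[C:7]/[C:3]([NH2:9])=[C:1](/C)N`. The steps of one class all share one pattern of changing bonds between the same elements; in this step a carbon-carbon bond forms, a carbon-carbon bond breaks, a carbon-carbon single bond becomes a double bond and a carbon-nitrogen double bond becomes a single bond; the members are steps that start from one molecule, taken from a public data set and computed anew. Membership goes by the changing bonds and by which of them share an atom, not by what else the molecule bears; the largest member has 9 non-hydrogen atoms.

The reactant is one neutral molecule with two formal charges, minus on C3 and plus on N9. C3 has two neighbours as drawn: it is joined by a single bond to C1 and by a double bond to N9, and N9 carries two hydrogens. C1 has four single bonds, to C3, to C7, to a methyl group and to an amino group. C7 is the inner carbon of a terminal ethynyl group. The ethynyl group leaves C1 for C3: C1-C7 breaks and C3-C7 forms in the same step. C3-N9 drops to a single bond, and C3-C1 rises to a double bond. At the saddle point C1, C3 and C7 form a three-membered ring, and N9 lies outside it. In the product, C3 bears the ethynyl group and the amino group of N9, C1 bears the methyl group and its amino group, and no atom carries a formal charge.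

One level throughout, B3LYP-D3(BJ)/def2-SVP, gas phase, geometries and harmonic frequencies included; in this class one molecule passes through the saddle point; each barrier is taken from the minimum at the reactant end of the path. The energy that vibrations keep at absolute zero, the zero-point energy, differs between starting point and saddle point: that difference is added to the electronic barrier. In electronic energy the barrier is 22.7 kcal/mol, with zero-point energy 21.1 kcal/mol: this step's correction comes to -1.6 kcal/mol. The class is counted over 114 steps: their median correction is -1.7 kcal/mol, and four in five of them fall between -2.2 kcal/mol and -1.3 kcal/mol; the step told here lies inside that range. With only the electronic barrier of a further step in hand: take off 1.7 kcal/mol, keep 0.5 kcal/mol as margin; at least four of five counted steps lay inside. Tried on this step: 22.7 kcal/mol with 1.7 kcal/mol taken off comes to 21.0 kcal/mol; the calculation gives 21.1 kcal/mol: 0.1 kcal/mol off, inside the margin.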